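Take the bonds first, in the step drawn here: `[Rh+2:6]<-1<-2<-3<-4([O:5]C(=[O:7])C)(<-[n:1]5c(-c6cccc[cH:4]6)nc6c(c5[NH:2]c5ccc(O)cc5)cccn6)<-[c-]5(C)[c]4([c]3(C)[c]1([c]52C)C)C>>[Rh+2:6]<-1<-2<-3<-4<-5(<-[c]6([c]5([c]2(C)[c]4([c-]36C)C)C)C)([c:4]2c(-c3[n:1]1c([NH:2]c1ccc(cc1)O)c1c(n3)nccc1)cccc2)<-[O:5]=C([OH:7])C` By the drawing, Rh6-C4 and H4-O7 form, and C4-H4 breaks. In kind, the step is a metalation of an aromatic carbon by rhodium, with the proton passed to a bound carboxylate. Read the picture with one convention in mind. Arrows in the drawing mark atoms through which ligands lend electrons to the metal, and arrows from neighbouring carbons stand together for one side-on hold. OrbMol v2 (a neural network potential) gave both energies and geometries.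

What sits on the metal? In the starting complex Rh6 holds pentamethylcyclopentadienyl and acetate. The acetate sits on Rh6 through O5 alone, leaving O7 free to take H4. Rh6 also holds N1, a nitrogen in a pyrimidine ring fused to a pyridine ring. The carbon on one side of N1 carries a phenyl ring, and C4 is the ortho carbon of that phenyl, with H4 on it. The carbon on the other side of N1 carries an amine nitrogen, which bears H2 and a para-hydroxyphenyl group. At the end, N1 and C4 both sit on Rh6 in a five-membered ring, and the acetate has become acetic acid, held on the metal through O5.

How near is C4 to the metal before anything happens? At the start C4 is within reach of Rh6, a contact that is not drawn. Rh6-C4 moves from 2.57 Å at the start to 2.20 Å in the transition structure and to 2.04 Å at the end. How far has H4 travelled at the top of the path? At the start C4-H4 is 1.09 Å, at the saddle point 1.35 Å. At the transition state H4-O7 is 1.31 Å, at the end 0.99 Å. What geometry does the transfer take? The angle C4-H4-O7 measures 165° at the saddle. Does the metal keep its grip on its other partners? At the saddle point Rh6-N1 reads 2.11 Å; it is 2.14 Å at the start and 2.11 Å at the end. At the transition state Rh6-O5 reads 2.12 Å; it is 2.08 Å at the start and 2.18 Å at the end. Does H2 stay in touch with O5 along the way? At the start the contact H2···O5 is 1.9 Å, at the saddle point 2.1 Å, at the end 2.4 Å.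

Now for the terms behind the energies. The system holds one positive charge overall, and the counterion was left out. OrbMol v2 was fitted to ωB97M-V/def2-TZVPD, and a small network trained at this level on like steps corrected its electronic energies. Zero-point energy is left out of the electronic energies, and a hydrogen moves in this step. Values are gas-phase electronic energy, counted from the starting form. The path crosses a saddle point 12.3 kcal/mol above the start. One starting conformer lies behind the barrier. Opening the carboxylate chelate comes before this step and is not in the barrier. Counted from the start, the final form is 1.0 kcal/mol lower. The same crest gives a barrier of 13.3 kcal/mol for the way back.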